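`N=[C:8]=[CH2:7].C[N:3]=[N+:6]=[N-:9]`

Two bonds have to be made: C7-N9 forms and N3-C8 forms. No bond is broken outright. The partners are `N=[C:8]=[CH2:7]` and `C[N:3]=[N+:6]=[N-:9]`, and what comes out is `[H]/N=[C:8]1\[N:3](C)[N:6]=[N:9][CH2:7]1`.

What do the drawn structures say about the rest? C7 is the methylene end of the cumulated chain and C8 is its middle carbon, which keeps its double bond to the outer nitrogen. C7-C8 drops to a single bond. N3 carries the methyl group, N6 is the middle nitrogen of the azide and N9 its free end. In the product, a ring of five atoms, N3 and N6 are joined by a single bond and N6 and N9 by a double bond.

What shape does the saddle point have? There the reacting atoms C7, C8, N3, N6 and N9 form a ring of five atoms.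

How are the energies to be read? For everything below, the level is B3LYP-D3(BJ)/def2-SVP in the gas phase and the energies are given in electronic energy, unless something else is named; a barrier is counted from the separated molecules.

How high is the barrier at the geometry's own level, and what do the other three levels make of the same structures? Which way does each of them move the number, and by how much?

The heights come before the differences. In the calculation, with the saddle point and the minima on both sides kept as optimised at B3LYP-D3(BJ)/def2-SVP, the barrier in electronic energy above the separated molecules in the gas phase comes to 17.2 kcal/mol at B3LYP-D3(BJ)/def2-SVP, 21.8 kcal/mol at B3LYP/def2-SVP, 26.6 kcal/mol at M06-2X/def2-TZVP and 24.1 kcal/mol at ωB97M-V/def2-TZVP.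

Now the differences against the level of the geometry, in the same order of levels. The level that keeps the same basis set comes at the head of the list: in electronic energy in the gas phase, the change from B3LYP-D3(BJ)/def2-SVP to B3LYP/def2-SVP//B3LYP-D3(BJ)/def2-SVP raises the barrier, counted from the separated molecules, by 4.7 kcal/mol.

What happens on going to the next level in the row? Here, in electronic energy in the gas phase, the change from B3LYP-D3(BJ)/def2-SVP to M06-2X/def2-TZVP//B3LYP-D3(BJ)/def2-SVP raises the barrier, counted from the separated molecules, by 9.4 kcal/mol.

One level is left. For it, in electronic energy in the gas phase, the change from B3LYP-D3(BJ)/def2-SVP to ωB97M-V/def2-TZVP//B3LYP-D3(BJ)/def2-SVP raises the barrier, counted from the separated molecules, by 7.0 kcal/mol.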